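How alike are the new bonds at the saddle point of this step? Let us put the reaction on the board: `O=C1Nc2ccc(Cl)cc2[C@@](c2ccccc2)([C:9]#[CH:4])O1.C1CCC([N:1]=[N+:3]=[N-:6])CC1>>O=C1Nc2ccc(Cl)cc2[C@@](c2ccccc2)([c:9]2[cH:4][n:1](C3CCCCC3)[n:3][n:6]2)O1`. As drawn, the step is a cycloaddition of an azide to a terminal alkyne that gives the 1,4-triazole.

We read the left side atom by atom. In the substrate, C4 and C9 are the alkyne carbons. C4 carries a hydrogen, and C9 is bonded to a quaternary carbon. That quaternary carbon bears a phenyl group and a ring oxygen. It belongs to a six-membered ring, which also holds a carbonyl carbon and a ring nitrogen and is fused to a benzene ring with a chlorine on it. In the cyclohexyl azide, N1 carries the cyclohexyl group, N3 stands in the centre of the chain with a formal plus charge, and N6 is the terminal nitrogen with a formal minus charge.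

Now we look at the right side. C4-N1 forms, and C9-N6 forms. The drawing shows no bond that breaks, and C4 keeps its hydrogen. The product holds a five-membered triazole ring, with the cyclohexyl group on one of its nitrogens and the quaternary carbon on one of its carbons. OrbMol v2 (a neural network potential) yielded both energies and geometries. The potential was trained to match ωB97M-V with def2-TZVPD. Energies and geometries both include a correction from a small network trained on like steps at the potential's target DFT level.

Look at the surroundings of the new bonds. One joins the hydrogen-bearing carbon to the nitrogen with the cyclohexyl group. The other joins the carbon beside the quaternary centre to the terminal nitrogen. Does that difference appear in the distances at the saddle point? Of the two, C9-N6 in the transition state, 2.16 Å, is longer than C4-N1, 2.12 Å. For scale, we set beside these C4-N1 at 1.35 Å at the end of the path and C9-N6 at 1.36 Å at the end of the path.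

Distance is one measure, and bond order is our other: GFN2-xTB yielded charges and Wiberg bond orders. What do the new bonds carry in this picture? We find a C4-N1 bond order of 0.26 in the transition structure and a C9-N6 bond order of 0.26. And what do the bonds of the alkyne and the azide look like there? The alkyne carbons show a C4-C9 bond order of 2.58. The azide chain shows an N1-N3 bond order of 1.49 beside an N3-N6 bond order of 2.08.

Now we turn to the energies: gas-phase electronic energy is meant, counted from the complex of both partners. How high does this saddle point stand? In the calculation the two molecules face a 24.7 kcal/mol barrier. And where does the step finish? The computed step closes with a -73.2 kcal/mol reaction energy, between the minima at either end. One arrangement and conformer of the partners was followed, and a lower one may exist.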